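The question is this: for the step `CC(C)(OC(F)(F)F)[C:8]#[CH:3].Cl[B:7](Cl)[Cl:4]>>CC(C)(OC(F)(F)F)/[C:8](=[CH:3]/[Cl:4])[B:7](Cl)Cl`, how high is the barrier, how long are the changing bonds at the transition state, and what kind of transition state is it?

The forecaster thought at once that the boron B7 would act as the electrophile and attack the internal carbon C8. The step drawn here, read from left to right, is a haloboration of an alkyne, boron and the halogen adding to one side over four centres. Partner A is `[CH:3]#[C:8]C(C)(C)OC(F)(F)F`, which bears C3 and C8, and partner B is `Cl[B:7](Cl)[Cl:4]`, which bears Cl4 and B7.

The drawing can be read directly. C8 carries a quaternary carbon, and that carbon bears two methyl groups and the trifluoromethoxy group. C3 is the terminal alkyne carbon and carries one hydrogen. B7 carries three chlorines, and Cl4 is one of them. Two bonds form, C8-B7 and C3-Cl4, and one breaks, B7-Cl4. In the product, B7 keeps two chlorines, C3 bears Cl4 and its hydrogen, and a double bond joins C8 and C3.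

The forecaster reasoned that the addition would be concerted, with Cl4 sliding from B7 to C3 as boron attached to C8. The forecaster argued that the trifluoromethoxy group would pull electron density from the triple bond by induction. That drain should make the alkyne a poorer nucleophile toward boron. The barrier should therefore come out above that of a simple alkyl alkyne.

The forecaster expected the boron-carbon bond to be advanced at the transition state, since boron coordination to the alkyne should lead. The boron-chlorine bond should be stretched and still present. The carbon-chlorine bond should be only beginning. The forming boron-carbon bond should still be clearly longer than in the product, and the boron-chlorine bond should be clearly longer than in the reactant. The forecaster judged that an advanced boron-carbon bond weighed against a lagging chlorine transfer would give a central transition state.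

Now to the computed structure. The bond from boron to the alkyne appears with C8-B7 measuring 1.74 Å at the transition state, beside C8-B7 measuring 1.56 Å at the product end of the path. The blind forecast of 1.85 Å for C8-B7 at the transition state was 0.11 Å too long, which counts as a hit. On the boron side, the optimised geometry has B7-Cl4 measuring 1.75 Å at the reactant end of the path and B7-Cl4 measuring 1.90 Å at the transition state. The forecast of 2.10 Å for B7-Cl4 was 0.20 Å too long. The remaining bond appears as C3-Cl4 measuring 2.52 Å and then C3-Cl4 measuring 1.74 Å at the product end of the path.

The next point is how far each bond has come. By bond order is meant the Wiberg bond order in the IAO basis, by charge the IAO charge, at B3LYP-D3(BJ)/def2-SVP. The calculation places the three bonds at a bond order of 0.62 for C8-B7 at the transition state, a bond order of 0.18 for C3-Cl4 and a bond order of 0.86 for B7-Cl4. The former triple bond shows a bond order of 2.21 for C8-C3. C8-B7 has made 64% of its change in bond order, while C3-Cl4 has made 17% of its change in bond order. B7-Cl4 has made 30% of its change in bond order. On average the three forming and breaking bonds stand at 37% of their change in bond order. The blind forecast that the transition state would be central does not hold: this is an early transition state.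

Charge moves between the two molecules as well. Across the pair, partner A has given up 0.34 e of charge at the transition state, and partner B has taken up 0.34 e of charge at the transition state. The atoms of the new carbon-chlorine link show C3 with a charge of -0.21 e at the reactant end of the path and C3 with a charge of 0.05 e at the transition state, then Cl4 with a charge of -0.03 e at the reactant end of the path and Cl4 with a charge of -0.16 e at the transition state.

The energies come at the end. Barriers are counted from the complex of the two partners; unless something else is named they are given in electronic energy, in the gas phase, at ωB97M-V/def2-TZVP//B3LYP-D3(BJ)/def2-SVP. For the whole step, the calculation gives a reaction energy of -13.5 kcal/mol in electronic energy between the minima at the two ends of the path at ωB97M-V/def2-TZVP//B3LYP-D3(BJ)/def2-SVP in the gas phase. The height asked for in the question comes out as a 21.5 kcal/mol barrier in electronic energy above the complex of the two partners at ωB97M-V/def2-TZVP//B3LYP-D3(BJ)/def2-SVP in the gas phase. The blind forecast of 15.0 kcal/mol for the barrier in electronic energy above the complex of the two partners at ωB97M-V/def2-TZVP//B3LYP-D3(BJ)/def2-SVP in the gas phase was 6.5 kcal/mol too low.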